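Start with what you can read off the drawing, `[CH:8]#[CH:1].C1CC([S:2][OH:7])C1>>C1CC([S@:2]([CH:1]=[CH2:8])=[O:7])C1`: S2 is bonded to one carbon of a four-membered carbon ring and to the hydroxyl oxygen O7, and H7 sits on O7. The step drawn here, read from left to right, is a syn addition of a sulfenic acid to an alkyne over five centres, giving the vinyl sulfoxide. What is the partner? It is acetylene, `[CH:8]#[CH:1]`, with one hydrogen on each of C1 and C8 and no other group at either carbon. Which bonds change? Two bonds form: C1-S2 joins the sulfur to the alkyne, and C8-H7 puts the hydrogen on the other alkyne carbon. O7-H7 breaks, and H7 passes from O7 to C8. What do you have on the right? In `[CH2:8]=[CH:1][S@:2](=[O:7])C1CCC1`, S2 bears the ring, a doubly bonded O7 and a vinyl group through C1, and C8 is a methylene end. C8-C1, triple on the left, is drawn double on the right.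

Nothing was optimised in a solvent model: the gas-phase geometries are kept, and the energy in such a model is computed on them as they are; a barrier is counted from the separated molecules; the barriers told here are electronic energies, all at B3LYP-D3(BJ)/def2-SVP. This step has a barrier of 7.5 kcal/mol in the gas phase and one of 9.4 kcal/mol in a conductor-like polarizable continuum model of toluene; the shift with the change of medium is +1.9 kcal/mol. With 338 steps of this class counted, eight of ten shifts lie from +1.4 kcal/mol to +2.1 kcal/mol, around a median of +1.8 kcal/mol; this step is one of the counted; it lies within that span. For a further step that belongs to this class, the barrier in the gas phase plus 1.8 kcal/mol serves as the estimate of the one in the conductor-like model of toluene, plus or minus 0.4 kcal/mol (so far does the span reach from its median); no error of a continuum model is in that margin, only the spread of the shift. With this step's own numbers the rule reads 7.5 kcal/mol plus 1.8 kcal/mol, or 9.3 kcal/mol; the barrier computed in the conductor-like model of toluene is 9.4 kcal/mol; the two lie 0.1 kcal/mol apart, inside the margin; had nothing been added, 1.9 kcal/mol would lie between the two.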